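`CC(=O)N[c:9]1o[cH:6][cH:3][cH:5]1.N#C[C:8](C#N)=[CH2:7]>>CC(=O)N[C@@:9]12O[C@@H:6]([CH:3]=[CH:5]1)[C:8](C#N)(C#N)[CH2:7]2`

`CC[c:9]1o[cH:6][cH:3][cH:5]1.N#C[C:8](C#N)=[CH2:7]>>CC[C@@:9]12O[C@@H:6]([CH:3]=[CH:5]1)[C:8](C#N)(C#N)[CH2:7]2`

Taken from left to right as drawn, the one reaction is a Diels-Alder reaction and so is the other.

One group separates the two structures: C9 of the furan ring carries an acetamido group in the acetamido member and an ethyl group in the ethyl member. The left-hand side of each reaction has two molecules. One is that substituted furan, a five-membered ring of the ring oxygen, C9, C5, C3 and C6, with C9 and C6 as the two carbons bonded to the oxygen. The other is the partner shared by both members: a methylene end, C7, double-bonded to C8, which bears two cyano groups.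

The right-hand side of each reaction is one molecule, a six-membered carbon ring of C9, C5, C3, C6, C8 and C7, with the ring oxygen bridging C9 and C6. Two bonds are new: C9-C7 forms and C6-C8 forms. No pair of bonded atoms comes apart. C9-C5 drops to a single bond, C3-C6 drops to a single bond, and C7-C8 drops to a single bond, while C5-C3 rises to a double bond.

The changed group sits on C9 on both sides, directly on an atom whose bonds change and at one end of the new bond C9-C7. The acetamido group is attached to C9 through its nitrogen, the ethyl group through its methylene carbon. C6, the other furan carbon that gains a bond, lies across the ring oxygen from C9.

Structures are not part of the comparison: reactants and products are those of B3LYP-D3(BJ)/def2-SVP, and so are the harmonic frequencies; reaction energies are ranked with their signs, the more negative being the lower, and not ranked at 1.0 kcal/mol or less apart; one definition serves both members: right-hand side less left-hand side, taken between the separate, relaxed molecules of the two sides; what is compared throughout is the reaction energy at B3LYP-D3(BJ)/def2-SVP in the gas phase; in the free energies the temperature is 298.15 K and each molecule is an ideal gas at 1 atm; two molecules end as one in both reactions: translation and rotation are given up for vibration, a loss of entropy that the free energy counts and the electronic energy does not.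

In electronic energy, -8.0 kcal/mol is computed as the reaction energy of the acetamido member, -9.1 kcal/mol as that of the ethyl member, so that the ethyl member lies 1.1 kcal/mol lower.

In free energy the acetamido member shows a reaction energy of 8.9 kcal/mol, the ethyl member one of 7.9 kcal/mol: too close to call, the difference being 1.0 kcal/mol.

The difference, the ethyl member's reaction energy less the acetamido member's, is what a formal exchange would cost or give: the ethyl member's reaction forwards together with the acetamido member's backwards.

The step from electronic energy to free energy changes the reaction energy of the acetamido member by +16.9 kcal/mol and that of the ethyl member by +17.0 kcal/mol; the difference between the two changes by 0.1 kcal/mol, from -1.1 kcal/mol to -1.0 kcal/mol.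

Within the class (3,577 counted pairs from 3,821 reactions), by size, reaction energies shift by 18.9 kcal/mol in the median and differences change by 0.4 kcal/mol; eight in ten differences change by no more than 0.8 kcal/mol; 2,301 pairs can be ranked in electronic energy, and in free energy the ranking is unchanged in 2,071, reversed in none and lost, as too close, in 230; this pair is part of that count.

If a further pair from the class is to be judged, take the difference as it stands in electronic energy and use that value in free energy: eight pairs out of ten stay within 0.8 kcal/mol; of the 2,301 ranked pairs the ranking survives in 2,071; single reaction energies are shifted at least twice as much, 18.9 kcal/mol against 0.4 kcal/mol in the median; whether the harmonic treatment is right in itself, these counts do not say.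

Carried over unchanged, this pair's difference would be off by 0.1 kcal/mol, within the 0.8 kcal/mol allowed; and a ranking is possible in electronic energy (the ethyl member lower) but not in free energy.

How often such an estimate holds was counted on some computed cases of the class; for further cases it may hold less often.

With the geometries unchanged, a better level, ωB97M-V/def2-TZVP, gives electronic reaction energies of -15.0 kcal/mol for the acetamido member and -15.1 kcal/mol for the ethyl member. By those values the two reaction energies are too close to rank.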